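We begin at the board with the drawn structure: `C[C@@H:8]([C:6]([NH:4][c:2]1c(F)cc(F)c[cH:3]1)=[O:5])[O:7]c1cc(=O)oc2ccccc12`. The source of the energies and structures is OrbMol v2, which is a neural network potential. We walk in from the far end, at the coumarin, where a benzene ring is fused to a ring lactone. The ring carbon opposite the lactone carbonyl's neighbouring oxygen side carries O7, an ether oxygen, and O7 leads us out of the ring system to C8. This stereocentre holds a methyl group and a hydrogen, and its remaining bond takes us to C6. C6 is a carbonyl carbon: it carries O5 and is bonded to N4. N4 holds H4 and the aromatic carbon C2. That ring has a fluorine on the carbon beside C2 and another across the ring from C2, while C3, on the other side of C2, carries only hydrogen. The moving part sits in the middle of all this. What happens here is a rotation around the bond from carbon to nitrogen in an N-aryl amide.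

We put our questions on the board. Which group faces the carbonyl oxygen at each end? Does N4 stay flat on the way over? Does C6-N4 stretch? What becomes of the contact between H4 and the ether oxygen? Does the fluorinated ring stay where it is? And what does the trip cost?

We take the ends first. The side of O5 is held by C2 in the first minimum and by H4 in the second minimum. The dihedral angle O5-C6-N4-H4 is about 180° in the first minimum, 100° at the saddle and about -5° in the second minimum. In the first minimum the dihedral angle O5-C6-N4-C2 is about 0°, at the saddle point -122°, in the second minimum about -175°. At the saddle point both groups on N4 lean away from O5, one on each face of the carbonyl plane. Now we look at the bonds around the carbonyl carbon. C6-N4 moves from 1.36 Å through 1.44 Å at the saddle to 1.37 Å. C6-C8 is 1.53 Å in the first minimum, 1.54 Å at the saddle point and 1.53 Å in the second minimum. We move our chalk to the nitrogen. The angle sum at N4 reads about 345° in the transition state, against 360° in the first minimum and 360° in the second minimum. The contact H4···O7 runs from 2.2 Å in the first minimum to 3.3 Å in the transition state and to 3.9 Å in the second minimum. Then we follow the aromatic ring. N4-C2 turns as well on the way. The departure from flat about N4-C2 goes from about 5° in the first minimum to about 60° in the transition state and to about 70° in the second minimum.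

Now we come to the energies. Barriers start from the starting form, in gas-phase electronic energy. Climbing from that zero, we write down a barrier of 16.1 kcal/mol. The barrier is that of a single initial conformer. We carry on over the top. The second minimum sits 2.2 kcal/mol above the first. The board also holds a return barrier of 13.9 kcal/mol. OrbMol v2 was built to copy ωB97M-V in def2-TZVPD. We add one last note beside our drawn path. Just one of the two ways over the top was computed.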